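Which bonds change in `COc1ccc([C:5](=[O:6])[CH2:8][B:3](C)C)cc1>>COc1ccc([C:5]([O:6][B:3](C)C)=[CH2:8])cc1`, and how far does the barrier of this step depend on the kind of calculation behind it?

One bond has to be made and one has to be broken: B3-O6 forms and B3-C8 breaks. The step drawn here, read from left to right, is a 1,3-shift of boron from carbon to oxygen in an alpha-boryl ketone.

Take the reactant, `COc1ccc([C:5](=[O:6])[CH2:8][B:3](C)C)cc1`, as it is drawn. A benzene ring carries two groups in para positions: a methoxy group on one side and the ketone on the other. The ketone carbon, C5, is bonded to that ring, has a double bond to O6 and has a single bond to C8. C8 is a methylene carbon: it bears two hydrogens and links C5 to the boron. B3 is that boron, and beyond C8 it bears two methyl groups, which gives it three bonds in all. O6 and B3 have no bond between them in the drawing; the chain that joins them runs through C5 and C8.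

Two further bonds change along with the shift of boron. C8-C5 rises to a double bond. C5-O6 drops to a single bond. Neither side carries a formal charge, and no hydrogen changes its place. The methoxy group, the benzene ring and the two methyl groups on boron stand as they stood.

What is new in the product, `[CH2:8]=[C:5]([O:6][B:3](C)C)c1ccc(OC)cc1`, is a methylene end on C5 and a boron on oxygen: B3 now bears O6 and its two methyl groups.

On geometries from B3LYP-D3(BJ)/def2-SVP throughout: electronic energies in the gas phase, with barriers from the reactant at its lowest located minimum. 7.5 kcal/mol at B3LYP/def2-SVP, 8.3 kcal/mol at B3LYP-D3(BJ)/def2-SVP: this step's barrier moves by +0.8 kcal/mol between the two. The 41 steps of its class computed alike show +0.9 kcal/mol in the median for that change, eight of ten between +0.1 kcal/mol and +1.4 kcal/mol: this step lies inside that span. For a next step of this class computed alike: add the class's median to the barrier at B3LYP/def2-SVP and allow for 0.8 kcal/mol: in eight of ten or more of these steps the sum lay that near the barrier at B3LYP-D3(BJ)/def2-SVP. For this step too the sum came within the allowance: 8.4 kcal/mol, 0.1 kcal/mol from its barrier at B3LYP-D3(BJ)/def2-SVP; without the median added the miss is 0.8 kcal/mol; this step is one of the 41 steps counted.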